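Both paths start from the same two molecules, `C[C:4]#[N+:9][N-:1]c1ccccc1` and `c1csc([C:2]#[CH:6])c1`. The chain molecule has C4, which carries a methyl group, joined by a triple bond to N9, which bears the formal positive charge. N9 is joined by a single bond to N1, which bears the formal negative charge and a phenyl group. The alkyne has a thiophene ring on C2 and a hydrogen on C6, and a triple bond joins these two carbons. On both paths the two ends of the chain, C4 and N1, take up the two alkyne carbons, and two bonds form in the same step. Each drawn product holds a new five-membered ring with two adjacent nitrogens, and the methyl group, the phenyl group and the thiophene ring all stay on. The triple bonds C4-N9 and C2-C6 of the starting molecules appear as ring bonds in both products.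

The fork is a matter of pairing: which alkyne carbon goes to which end of the chain? On the substituted carbon at nitrogen path, `C[C:4]#[N+:9][N-:1]c1ccccc1.c1csc([C:2]#[CH:6])c1>>C[c:4]1[n:9][n:1](-c2ccccc2)[c:2](-c2cccs2)[cH:6]1`, C4-C6 forms and N1-C2 forms. The product, `C[c:4]1[cH:6][c:2](-c2cccs2)[n:1](-c2ccccc2)[n:9]1`, has the thiophene ring on C2, bonded to N1, and the ring hydrogen on C6, between C2 and C4. On the substituted carbon at carbon path, `C[C:4]#[N+:9][N-:1]c1ccccc1.c1csc([C:2]#[CH:6])c1>>C[c:4]1[n:9][n:1](-c2ccccc2)[cH:6][c:2]1-c1cccs1`, C4-C2 forms and N1-C6 forms. The product, `C[c:4]1[n:9][n:1](-c2ccccc2)[cH:6][c:2]1-c1cccs1`, has the thiophene ring on C2, now bonded to C4, and the ring hydrogen on C6, bonded to N1. The two products hold the same atoms in different connections.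

Three questions stand open. How far have the new bonds come at each transition state? How high does each barrier stand above the separated molecules? And in what do the two transition states differ?

The bond orders are of Wiberg's kind, in the IAO basis and the charges are IAO charges, at B3LYP-D3(BJ)/def2-SVP. Start with the pair C4-C6 and N1-C2: the two forming bonds have made 12% of their change in bond order on average at the transition state of the substituted carbon at nitrogen path. With the pair C4-C2 and N1-C6 in view, the two forming bonds have made 17% of their change in bond order on average at the transition state of the substituted carbon at carbon path. As for where each structure stands on its path, the transition state is early in both paths.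

How high do these structures stand? Unless something else is named, an energy here is an electronic energy at ωB97M-V/def2-TZVP on geometries from B3LYP-D3(BJ)/def2-SVP in the gas phase, and a barrier is counted from the separated molecules. The two starting molecules are the same on both paths, and from the substituted carbon at nitrogen path to the substituted carbon at carbon path the barrier in electronic energy above the separated molecules at ωB97M-V/def2-TZVP//B3LYP-D3(BJ)/def2-SVP in the gas phase goes up by 1.9 kcal/mol, from 4.8 kcal/mol to 6.7 kcal/mol. The substituted carbon at nitrogen path is favoured over the substituted carbon at carbon path, of the paths computed. The two products can be set side by side as well. The reaction energy in electronic energy between the separate, relaxed molecules of the two sides at ωB97M-V/def2-TZVP//B3LYP-D3(BJ)/def2-SVP in the gas phase on the substituted carbon at nitrogen path, -108.4 kcal/mol, and that on the substituted carbon at carbon path, -109.3 kcal/mol, are about the same.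

Where, then, do the two transition states differ? One question is how evenly each pair of bonds is forming. The synchronicity at the transition state of the substituted carbon at nitrogen path, 0.63, is smaller than that at the transition state of the substituted carbon at carbon path, 0.95. For the bonds of the second pair themselves, at the transition state of the substituted carbon at carbon path, N1-C6 and C4-C2 are about equally far along.

Now the charges at the two ends of the chain. The two paths are about the same in the charge on C4 and the charge on N1, all at the transition state. The contrast lies on the alkyne, where C6 carries the hydrogen and C2 the thiophene ring. With C6 meeting C4, the alkyne carbons carry -0.23 e on C6 at the transition state of the substituted carbon at nitrogen path and -0.02 e on C2. With C6 meeting N1, the same two atoms carry -0.17 e on C6 at the transition state of the substituted carbon at carbon path and -0.08 e on C2.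

One comparison of the two barriers remains: the barrier in electronic energy above the separated molecules at B3LYP-D3(BJ)/def2-SVP in the gas phase on the substituted carbon at carbon path, 3.6 kcal/mol, is higher than that on the substituted carbon at nitrogen path, -0.1 kcal/mol.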